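`[CH:4](CN(c1c(C#N)ccc[c:3]1)C(=O)N1C[C@H]2N(C(N(C2=O)[C@H]2C[C@@H]2c2ccccc2)=O)CC1)=[CH2:8]`

The bonds to watch are C4-C3 and C8-C4, here in the reaction as drawn: `[CH:4](CN(c1c(C#N)ccc[c:3]1)C(=O)N1C[C@H]2N(C(N(C2=O)[C@H]2C[C@@H]2c2ccccc2)=O)CC1)=[CH2:8]>>N1(c2c(ccc[c:3]2[C@@H:4]([CH2:8])C1)C#N)C(=O)N1C[C@H]2N(C(N(C2=O)[C@@H]2[C@H](C2)c2ccccc2)=O)CC1`

As drawn, the step is an attack of an aryl radical on an allyl group that closes a five-membered ring.

C4-C3 forms, between the radical carbon C3 of the benzene ring and C4, the inner alkene carbon of the allyl group. C8-C4 falls to a single bond. Nothing breaks as drawn, and in the product C8 is a methylene end that carries the unpaired electron. Now the neighbours. The ring carbon next to C3 bears the nitrogen, and the next ring carbon round bears the cyano group. That nitrogen holds the allyl group and also a carbonyl group, which joins it to a fused bicyclic unit with a phenylcyclopropyl group on it.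

This leaves some open questions. How close are C3 and C4 at the transition state? What has happened to the length of C8-C4 there? How high is the climb, and where does the step finish?

The transition state has C4-C3 at 2.31 Å in the transition structure, with a C8-C4 length of 1.34 Å in the transition structure. For comparison, the alkene bond appears with a C8-C4 separation of 1.32 Å at the reactant end, and in the other direction with C8-C4 at 1.48 Å at the product end. The closed ring has C4-C3 of length 1.52 Å at the product end of the path.

Now the energy. For everything that comes next, the zero is the starting minimum, in gas-phase free energy (low modes treated after Grimme, 1 atm and 298 K). Geometries and energies were obtained with OrbMol v2, which is a neural network potential. The ring closure has a barrier that comes to 2.0 kcal/mol. The step finishes with a -33.9 kcal/mol reaction energy from one end of the path to the other. The path began from one starting conformer. The potential approximates ωB97M-V in def2-TZVPD.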